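`CC(C)(C)[N+:4](=[CH2:9])[O-:2].C[C:7]#[CH:1]`

Two bonds have to be made in this case, C9-C1 and O2-C7, and none is broken outright. The partners are `CC(C)(C)[N+:4](=[CH2:9])[O-:2]`, in which the methylene carbon C9 is doubly bonded to a positively charged N4 that also bears the negatively charged O2 and a tert-butyl group, and `C[C:7]#[CH:1]`, whose triple bond joins the hydrogen-bearing C1 to the methyl-bearing C7. The product is `CC(C)(C)[N:4]1[CH2:9][CH:1]=[C:7](C)[O:2]1`. Reading the drawn structures side by side, C9-N4 drops to a single bond and C1-C7 drops to a double bond. The formal charges on N4 and O2 are gone in the product, and the ring of the drawn product has five members: O2, N4, C9, C1 and C7. The methyl group ends up on the ring carbon next to oxygen, and the tert-butyl group stays on nitrogen.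

The structures leave several things open. Where along the path does the transition state lie? Do the bond changes come in one stage or in several? How high is the barrier, and how does the energy stand once the two new bonds are short? These questions are taken in the sequence in which the path meets them, from the reactant end to the product end.

Two conventions come before any number. On energies, what follows is electronic energy at B3LYP-D3(BJ)/def2-SVP in the gas phase wherever nothing else is named, with each barrier counted from the complex of the two partners. On bonding, the bond orders are of Wiberg's kind, in the IAO basis.

The place to look at the start of the stretch is the pair of gaps between the two partners, carbon to carbon and oxygen to carbon. According to the calculation, 4% into the stretch of the path in which the bonds change, the electronic energy at B3LYP-D3(BJ)/def2-SVP in the gas phase stands at 7.1 kcal/mol above the complex of the two partners; C9-C1 is 2.62 Å long (bond order 0.07), O2-C7 is 2.52 Å long (0.06).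

What to look at next is the top of the profile and its position. In the computed path, the transition state comes at 39% of the stretch of the path in which the bonds change. The reacting atoms form a ring of five atoms at that point. By the same measure of bond change, judged by how far the bond changes have come, the transition state is early. The climb to this point comes out as a barrier in electronic energy above the complex of the two partners at B3LYP-D3(BJ)/def2-SVP in the gas phase that comes to 15.8 kcal/mol. A single-point treatment on the same geometry yields a barrier in electronic energy above the complex of the two partners at ωB97M-V/def2-TZVP//B3LYP-D3(BJ)/def2-SVP in the gas phase that comes to 18.7 kcal/mol.

The question of stages concerns the whole stretch, and here along the path the bonds change in one stage. For each new bond the calculation also locates a midpoint of its change. For the carbon-carbon bond, C9-C1 is half changed at 47% of the stretch of the path in which the bonds change. For the oxygen-carbon bond, O2-C7 is half changed at 59% of that stretch. The review makes no further claim from these two positions.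

Beyond the saddle point the matter of interest is the state of the two new bonds on the product side, and the energy that goes with it. At a point chosen there, 75% into the stretch of the path in which the bonds change, the electronic energy at B3LYP-D3(BJ)/def2-SVP in the gas phase stands at 8.1 kcal/mol below the complex of the two partners; C9-C1 is 1.67 Å long (bond order 0.88), O2-C7 is 1.79 Å long (0.71).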